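`CC(=O)C[N+:5]([B-:8](F)(F)[CH2:1][CH:4]=[CH2:6])=[CH2:9]>>CC(=O)C[N:5]([B:8](F)F)[CH2:9][CH2:6][CH:4]=[CH2:1]`

`Fc1cccc(C[N+:5]([B-:8](F)(F)[CH2:1][CH:4]=[CH2:6])=[CH2:9])c1>>Fc1cccc(C[N:5]([B:8](F)F)[CH2:9][CH2:6][CH:4]=[CH2:1])c1`

Each of the two reactions drawn here, read from left to right, is a transfer of the allyl group from boron to the imine carbon within the adduct of an allylborane with an imine, over a ring of six, giving an aminoborane.

Both reactions share the same core. In each reactant, N5 carries a formal positive charge and is double-bonded to the methylene carbon C9. B8 carries a formal negative charge, is singly bonded to N5, and bears two fluorine atoms and an allyl group. That allyl group is attached through C1, with C4 in the middle and C6 as the terminal methylene, double-bonded to C4. The atoms C6, C4, C1, B8, N5 and C9 make up a chain of six, and joining its two ends closes the ring. In both members, C6-C9 forms and C1-B8 breaks. C4-C1 rises to a double bond, while C6-C4 and N5-C9 each drop to a single bond. The formal charges on N5 and B8 are absent from the drawn products.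

The one change lies in the remaining substituent on N5, a methylene carbon that is unchanged in the reaction. In the acetyl member, this methylene bears an acetyl group. In the 3-fluorophenyl member, it bears a benzene ring with a fluorine atom at the ring position next but one to the point of attachment. Each group thus stands one carbon away from N5, a reacting atom. Each product is an aminoborane: N5 is bonded to B8, which keeps its two fluorine atoms, to that same substituent, and to C9, the start of a four-carbon chain through C6 and C4 to C1, with C4-C1 as its terminal double bond.

Both members' barriers are counted from the reactant at its lowest located minimum; every barrier below is an electronic energy in the gas phase; at 1.0 kcal/mol or less a gap counts as too close to call; the geometries come from B3LYP-D3(BJ)/def2-SVP for both levels.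

The barriers at M06-2X/def2-TZVP are 6.7 kcal/mol for the acetyl member and 8.3 kcal/mol for the 3-fluorophenyl member: the acetyl member has the lower barrier, by 1.6 kcal/mol.

At ωB97M-V/def2-TZVP, the acetyl member has a barrier of 8.0 kcal/mol and the 3-fluorophenyl member one of 9.2 kcal/mol: the two lie 1.2 kcal/mol apart, and the acetyl member has the lower barrier.

From M06-2X/def2-TZVP to ωB97M-V/def2-TZVP the acetyl member's barrier moves by +1.3 kcal/mol and the 3-fluorophenyl member's by +0.9 kcal/mol: the gap (the 3-fluorophenyl member's barrier less the acetyl member's) goes from +1.6 kcal/mol to +1.2 kcal/mol and so moves by 0.4 kcal/mol.

Across 101 counted pairs of 97 reactions in this class, the sizes of the moves have these medians: 0.9 kcal/mol for a barrier, 0.2 kcal/mol for a gap; for eight of ten gaps the move is 0.4 kcal/mol or less; among the 78 pairs with a called gap at M06-2X/def2-TZVP the order is the same at ωB97M-V/def2-TZVP for 76, the other way round for none and too close to call for 2; the count takes in this pair too.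

When a further pair of the class is taken up, the gap at M06-2X/def2-TZVP carries over to ωB97M-V/def2-TZVP as it is, within 0.4 kcal/mol in eight cases of ten; a barrier by itself moves by 0.9 kcal/mol in the median, at least twice as far as a gap (0.2 kcal/mol); none of these numbers says how accurate either level is.

Worked on this pair: a move of 0.4 kcal/mol, within the allowance of 0.4 kcal/mol; the pair's order holds: the acetyl member has the lower barrier at M06-2X/def2-TZVP and at ωB97M-V/def2-TZVP.

How often such an estimate holds was counted on some computed cases of the class; for further cases it may hold less often.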